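In `C[N+:5]([CH-:8][C:3](C1CCCC1)=[CH2:2])=[CH2:6]>>C[N:5]1[CH:8]=[C:3](C2CCCC2)[CH2:2][CH2:6]1` one bond has to be made, C6-C2, between the two methylene ends of the reactant, and none has to be broken. The reactant has a backbone of five atoms in an open chain, C6, N5, C8, C3 and C2, and it carries two formal charges: the positive one on N5 and the negative one on C8, which bears one hydrogen. N5 also bears a methyl group and is doubly bonded to C6. C8 has single bonds to N5 and C3. C3 bears a cyclopentyl group and is doubly bonded to C2. The closure of the chain changes the drawn bonding between these atoms in the same step: N5-C6 drops to a single bond, C3-C2 drops to a single bond, and C8-C3 rises to a double bond. Both formal charges are gone in the product, a neutral molecule. Its new ring holds five atoms. In that ring C2 and C6 each bear two ring bonds and two hydrogens, and N5 is a neutral nitrogen with three single bonds. This reaction's class has a card (a summary in numbers, counted over reactions of one class), which rests on 49 reactions of our own computing; each is, as drawn, a 1,5-electrocyclisation of a C-vinyl azomethine ylide; these reactions all start from an N-methyl azomethine ylide with a CH2 end and a 1-substituted vinyl group on its other carbon, or an azomethine ylide with a CH2 end and a prop-1-en-2-yl group on its other carbon and a carbon group on nitrogen. Electronic energies throughout, at ωB97M-V/def2-TZVP//B3LYP-D3(BJ)/def2-SVP in the gas phase; barriers are measured from the minimum at the reactant end of the path. With 8.8 kcal/mol as their median, eight of ten of the card's barriers fall between 7.5 kcal/mol and 10.5 kcal/mol. As an estimate for a member left out, the median of the others has a mean absolute error of 1.0 kcal/mol; for 88% of the members it lies within two kcal/mol. Left out in its turn, this reaction is given 8.8 kcal/mol. This reaction's barrier from the calculation itself is 9.1 kcal/mol. Against the card's middle eight tenths this barrier lies inside the span. The estimate stands 0.3 kcal/mol too low, which is smaller than the 1.0 kcal/mol that the card errs by on the mean. At the saddle point, C6-C2 measures 2.43 Å to 2.54 Å in eight of ten of the card's reactions, 2.50 Å by the card's estimate and 2.48 Å in the calculation.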